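Take a look at the two molecules and read the reaction straight from the drawing: `CO/[CH:8]=[CH:7]/[CH:6]=[CH2:4].C[C:3](C(=O)C(F)(F)F)=[CH2:2]>>CO[C@@H:8]1[CH:7]=[CH:6][CH2:4][C@:3](C)(C(=O)C(F)(F)F)[CH2:2]1`. What sits on the reacting atoms? On the left you have a chain of four carbons, C4, C6, C7 and C8, with double bonds C4-C6 and C7-C8. C4 is a bare methylene end, and C8, at the other end of the chain, carries a methoxy group through its oxygen. In the second molecule, C2 is again a methylene end, double-bonded to C3, and C3 carries a methyl group and a trifluoroacetyl group.

As drawn, from left to right, this step is a Diels-Alder reaction.

What has to change? C4-C3 forms and C8-C2 forms, so a ring closes, and you can count its six atoms in the product: C2, C3, C4, C6, C7 and C8. C7-C8 drops to a single bond, C4-C6 drops to a single bond and C3-C2 drops to a single bond, while C6-C7 rises to a double bond.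

Where was the saddle point found? The saddle point and the minima on both sides were optimised at B3LYP-D3(BJ)/def2-SVP, in gas phase. At that saddle point the reacting atoms form a ring of six atoms, and its shape is endo, with the trifluoroacetyl group as the reference group. Every other level you meet below is a single point on those geometries.

Now the open questions. What does a change of level do to the barrier of this one step? And how high does that barrier stand at each level? For what comes now, unless the sentence names something else, read every energy as electronic energy at B3LYP-D3(BJ)/def2-SVP in the gas phase and every barrier as measured from the separated molecules.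

Begin with the shifts, and take the two levels that share a method. Set against B3LYP-D3(BJ)/def2-SVP, M06-2X/6-311+G(d,p)//B3LYP-D3(BJ)/def2-SVP raises the barrier, counted from the separated molecules, by 4.0 kcal/mol; both barriers are in electronic energy in the gas phase. Stay with that method, move to its second basis set, and set against B3LYP-D3(BJ)/def2-SVP, M06-2X/def2-TZVP//B3LYP-D3(BJ)/def2-SVP raises the barrier, counted from the separated molecules, by 6.6 kcal/mol; both barriers are in electronic energy in the gas phase. Last, for the remaining level, set against B3LYP-D3(BJ)/def2-SVP, ωB97X-D/def2-SVP//B3LYP-D3(BJ)/def2-SVP raises the barrier, counted from the separated molecules, by 3.6 kcal/mol; both barriers are in electronic energy in the gas phase.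

And the barriers themselves, in that same order, behind the geometry's own level? The barrier in electronic energy above the separated molecules in the gas phase, always with the saddle point and the minima on both sides as optimised at B3LYP-D3(BJ)/def2-SVP, comes to 11.0 kcal/mol at B3LYP-D3(BJ)/def2-SVP, 15.0 kcal/mol at M06-2X/6-311+G(d,p), 17.6 kcal/mol at M06-2X/def2-TZVP and 14.6 kcal/mol at ωB97X-D/def2-SVP.

Each level also has a figure for the whole step, from the two molecules on the left to the product on the right. What is it? The calculation gives a -40.1 kcal/mol reaction energy at B3LYP-D3(BJ)/def2-SVP in the gas phase, in electronic energy, between the separate, relaxed molecules of the two sides. Next in the same order stands a -42.3 kcal/mol reaction energy at M06-2X/6-311+G(d,p)//B3LYP-D3(BJ)/def2-SVP in the gas phase, in electronic energy, between the separate, relaxed molecules of the two sides. Then you have a -38.2 kcal/mol reaction energy at M06-2X/def2-TZVP//B3LYP-D3(BJ)/def2-SVP in the gas phase, in electronic energy, between the separate, relaxed molecules of the two sides. The remaining level brings a -47.6 kcal/mol reaction energy at ωB97X-D/def2-SVP//B3LYP-D3(BJ)/def2-SVP in the gas phase, in electronic energy, between the separate, relaxed molecules of the two sides.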